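All the forecaster could see was the drawing of the reaction, the list of bonds that change, the level and the medium; it saw no number of the calculation. A synthetic chemist starts from the same drawing: `CC[C@@H]1[C@@H](C=O)[C@H:1]2[N:9]=[N:4][C@@H:6]1[CH:8]=[N:2]2>>CC[C@@H]1[C@@H](C=O)[CH:1]=[N:2][CH:8]=[CH:6]1.[N:4]#[N:9]`. As drawn, from left to right, this step is a retro-Diels-Alder loss of dinitrogen from the bicyclic adduct of an azine and an alkene.

The reactant holds a six-membered ring with a bridge of two nitrogens across it. Reading the labels, C1 and C6 are the bridgeheads. N9 sits on C1, N4 sits on C6, and N4 and N9 share a double bond. C1 also carries N2, which is double-bonded to C8, and C8 is joined to C6. The ethyl group stands on the ring carbon next to C6, and the formyl group on the ring carbon next to C1. On the way to the products, C6-N4 and N9-C1 break, and N4 and N9 leave as dinitrogen. C1-N2 rises to a double bond, C6-C8 rises to a double bond, N4-N9 rises to a triple bond, and N2-C8 drops to a single bond.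

The forecaster reasoned that the imine between N2 and C8 would let the two new double bonds end up conjugated, and that this developing delocalisation would stabilise the transition state. The forecaster judged that the carbons bearing the ethyl and the formyl group would stay saturated, and that this would still leave a real barrier to climb. It expected the lone pair on N2 to help N9 depart as the double bond to C1 developed. The forecaster expected N9-C1 to be the longer of the two breaking bonds at the transition state, and expected C6-N4 to trail, since C6 would have only carbons beside it. It pictured both bonds stretched, with the dinitrogen still unfree and the ring still bent. It concluded that the transition state should lie in the middle of the path.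

Now for the energies: unless the sentence names something else, read every energy as enthalpy at ωB97M-V/def2-TZVP on geometries from B3LYP-D3(BJ)/def2-SVP in the gas phase and every barrier as measured from the reactant at its lowest located minimum. Over the whole step the calculation gives a reaction energy of -33.7 kcal/mol at ωB97M-V/def2-TZVP//B3LYP-D3(BJ)/def2-SVP in the gas phase, in enthalpy, between the separate, relaxed molecules of the two sides. The saddle point between the two ends is a genuine one, with a single imaginary frequency of 508i cm-1. Getting over it costs a barrier of 9.5 kcal/mol at ωB97M-V/def2-TZVP//B3LYP-D3(BJ)/def2-SVP in the gas phase, in enthalpy, above the reactant at its lowest located minimum. The blind forecast of 26.0 kcal/mol for the barrier in enthalpy above the reactant at its lowest located minimum at ωB97M-V/def2-TZVP//B3LYP-D3(BJ)/def2-SVP in the gas phase came out 16.5 kcal/mol too high.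

Next come the two carbon-nitrogen bonds, beginning with the one on the carbon that carries N2. The path opens with N9-C1 at 1.51 Å at the reactant end of the path and reaches N9-C1 at 1.81 Å at the transition state. The forecast of 2.25 Å for N9-C1 came out 0.44 Å too long. On the other bridgehead, the optimised structures have C6-N4 at 1.51 Å at the reactant end of the path and C6-N4 at 1.84 Å at the transition state. The forecast of 2.05 Å for C6-N4 came out 0.21 Å too long.

A chemist then wants to know what the bonding looks like at the top of the climb. The charges are IAO charges and the bond orders are of Wiberg's kind, in the IAO basis, at B3LYP-D3(BJ)/def2-SVP. The two breaking bonds show C6-N4 with a bond order of 0.57 at the transition state and N9-C1 with a bond order of 0.58. In the departing pair of nitrogens the calculation has N4-N9 with a bond order of 2.34. The ring carries C6-C8 with a bond order of 1.25, C1-N2 with a bond order of 1.29 and N2-C8 with a bond order of 1.57.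

The atoms at the ends of the breaking bonds are worth a look as well. The path starts with N9 with a charge of -0.11 e at the reactant end of the path and C1 with a charge of 0.05 e, and the saddle point has N9 with a charge of -0.07 e at the transition state and C1 with a charge of 0.04 e. On the other bridgehead the start has C6 with a charge of -0.08 e at the reactant end of the path and N4 with a charge of -0.09 e, and the saddle point has C6 with a charge of -0.10 e at the transition state and N4 with a charge of -0.05 e.

Then comes the timing of the two cuts. Along the path the bonds change in one stage, and along the path C6-N4 and N9-C1 change together. The motion over the top shares the work out plainly: of the stretching of the two breaking bonds in the imaginary mode, C6-N4 makes up 51%. The step has a synchronicity of 0.98 at the transition state, and C6-N4 and N9-C1 are about equally far along at the transition state.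

That leaves the position of the saddle point on the path. C6-N4 stands at 40% of its change in bond order at the transition state, and N9-C1 stands at 38% of its change in bond order. On average the two breaking bonds stand at 39% of their change in bond order. The blind forecast that the transition state would be central does not hold: the saddle point is early.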